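`C=C/[CH:6]=[N+:8](/C)[O-:4].FC(F)C[C:7]#[CH:2]>>C=C[C@H:6]1[N:8](C)[O:4][CH:2]=[C:7]1CC(F)F`

`C=C/[CH:6]=[N+:8](/C)[O-:4].FC[C:7]#[CH:2]>>C=C[C@@H:6]1[N:8](C)[O:4][CH:2]=[C:7]1CF`

The pair shown is made of two reactions of a single class: each time, from left to right as drawn, a 1,3-dipolar cycloaddition of a nitrone to an alkyne.

One group separates these two reactions: the methylene carbon bonded to C7 carries a difluoromethyl group in the difluoromethyl member and a fluorine atom in the fluoro member. The left-hand side of each reaction holds two molecules. One is the nitrone, with a double bond between C6 and N8, a vinyl group on C6, and a methyl group and O4 on N8. The other is a terminal alkyne, with a triple bond between C7 and C2 and a hydrogen on C2. The right-hand side holds one molecule, built on a ring of five atoms: C6, C7, C2, O4 and N8. Two bonds are new on that side, C6-C7 and O4-C2. C6-N8 drops to a single bond, and C7-C2 is a double bond there. The formal charges on N8 and O4 are gone. The changed group sits further off from these atoms, one atom removed from C7. On both sides it stands on the methylene carbon, whose neighbour C7 is an alkyne carbon on the left-hand side and a ring carbon on the right-hand side.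

Reactants and products keep the structures optimised at B3LYP-D3(BJ)/def2-SVP, where their harmonic frequencies are computed as well; both reaction energies are defined alike: the difference between the separate, relaxed molecules of the two sides, with the left-hand side subtracted; only the kind of energy changes; level and medium stay B3LYP-D3(BJ)/def2-SVP and the gas phase; reaction energies are ranked with their signs, the more negative being the lower, and not ranked at 1.0 kcal/mol or less apart; in the free energies the temperature is 298.15 K and each molecule is an ideal gas at 1 atm; a product that is one molecule has less free motion than the two reactants had, and only the free energy counts that loss of entropy.

The difluoromethyl member's reaction energy in electronic energy amounts to -44.5 kcal/mol, the fluoro member's to -46.1 kcal/mol; the fluoro member's reaction energy is the lower of the two, by 1.6 kcal/mol.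

In free energy the difluoromethyl member shows a reaction energy of -27.8 kcal/mol, the fluoro member one of -29.7 kcal/mol: the fluoro member is lower in reaction energy by 1.9 kcal/mol.

The fluoro member's reaction energy less the difluoromethyl member's equals the energy of an exchange on paper, in which the fluoro member's reaction runs forwards and the difluoromethyl member's backwards.

On going from electronic energy to free energy the reaction energy of the difluoromethyl member shifts by +16.7 kcal/mol, the one of the fluoro member by +16.4 kcal/mol: the difference goes from -1.6 kcal/mol to -1.9 kcal/mol, a change of 0.3 kcal/mol.

From 459 reactions of this class 480 pairs were formed and counted: 0.5 kcal/mol is the median size of a difference's change, 16.8 kcal/mol that of a reaction energy's shift; in eight pairs out of ten the change is 1.1 kcal/mol or less; for the 313 pairs that can be ranked in electronic energy, the ranking in free energy is the same in 283, reversed in none and too close to call in 30; this pair was itself counted for the class.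

In the case of one more pair from this class, the difference in electronic energy serves as the estimate in free energy, to within 1.1 kcal/mol eight times out of ten; the ranking is kept in 283 of 313 ranked pairs; single reaction energies are shifted at least twice as much, 16.8 kcal/mol against 0.5 kcal/mol in the median; what is measured is the change of the kind of energy, not the error of the harmonic treatment.

Carried over unchanged, this pair's difference would be off by 0.3 kcal/mol, within the 1.1 kcal/mol allowed; and the fluoro member keeps the lower reaction energy from electronic energy to free energy.

How often such an estimate holds was counted on some computed cases of the class; for further cases it may hold less often.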